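`F/[CH:2]=[CH:6]/[CH:9]=[CH2:1].O=C1C=C(F)C(=O)[CH:3]=[CH:4]1`

Look at the ring of six reacting atoms, because everything in this step happens inside it. Follow it round with me: C1, C9, C6 and C2 belong to the diene `F/[CH:2]=[CH:6]/[CH:9]=[CH2:1]`, and C3 and C4 belong to the second molecule, `O=C1C=C(F)C(=O)[CH:3]=[CH:4]1`. C1-C4 forms and C2-C3 forms. C9-C6 rises to a double bond. C1-C9 drops to a single bond, C6-C2 drops to a single bond, and C4-C3 drops to a single bond. The fluorine of the diene stands on C2, and the transition state is endo. The whole step is `F/[CH:2]=[CH:6]/[CH:9]=[CH2:1].O=C1C=C(F)C(=O)[CH:3]=[CH:4]1>>O=C1C=C(F)C(=O)[C@@H:3]2[C@H:2](F)[CH:6]=[CH:9][CH2:1][C@H:4]12`.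

How high is the barrier? You cannot answer that until you have said which barrier you mean. How does the number depend on the kind of energy, and how on the level of theory? We need a convention: energies are given in electronic energy at ωB97M-V/def2-TZVP//B3LYP-D3(BJ)/def2-SVP in the gas phase, unless something else is named, and a barrier is counted from the separated molecules.

On that footing the calculation finds a barrier of 13.4 kcal/mol in electronic energy above the separated molecules at ωB97M-V/def2-TZVP//B3LYP-D3(BJ)/def2-SVP in the gas phase.

Now walk through the kinds of energy, one at a time. What comes with the zero-point energy? You get a barrier of 15.2 kcal/mol in electronic energy with zero-point energy above the separated molecules at ωB97M-V/def2-TZVP//B3LYP-D3(BJ)/def2-SVP in the gas phase. Next is the enthalpy, where the same saddle point has a barrier of 14.3 kcal/mol in enthalpy above the separated molecules at ωB97M-V/def2-TZVP//B3LYP-D3(BJ)/def2-SVP in the gas phase. Then comes the free energy, and the same saddle point shows a barrier of 28.9 kcal/mol in free energy (harmonic, 1 atm) above the separated molecules at ωB97M-V/def2-TZVP//B3LYP-D3(BJ)/def2-SVP in the gas phase. As a shift, going from electronic energy to free energy (harmonic, 1 atm) at B3LYP-D3(BJ)/def2-SVP in the gas phase raises the barrier, counted from the separated molecules, by 15.6 kcal/mol.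

What if the low modes are treated after Grimme? Then you read a barrier of 29.4 kcal/mol in free energy (low modes after Grimme, 1 atm) above the separated molecules at ωB97M-V/def2-TZVP//B3LYP-D3(BJ)/def2-SVP in the gas phase.

One choice remains. The standard state of a free energy for dissolved species is a fixed reference concentration of one mole per litre for every species, in place of a fixed reference pressure. With the harmonic treatment that choice yields a barrier of 27.0 kcal/mol in free energy (harmonic, 1 M) above the separated molecules at ωB97M-V/def2-TZVP//B3LYP-D3(BJ)/def2-SVP in the gas phase, and with the low modes after Grimme it yields a barrier of 27.5 kcal/mol in free energy (low modes after Grimme, 1 M) above the separated molecules at ωB97M-V/def2-TZVP//B3LYP-D3(BJ)/def2-SVP in the gas phase.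

Now freeze the geometries and change only the level of theory. What does each level say? Side by side, keeping the structures of the saddle point and of the minima on both sides as B3LYP-D3(BJ)/def2-SVP gave them, the barrier in electronic energy above the separated molecules in the gas phase is 6.5 kcal/mol at B3LYP-D3(BJ)/def2-SVP, 10.8 kcal/mol at B3LYP-D3(BJ)/def2-TZVP, 10.3 kcal/mol at M06-2X/6-311+G(d,p), 4.1 kcal/mol at PBE0-D3(BJ)/def2-SVP and 13.4 kcal/mol at ωB97M-V/def2-TZVP. Take the shifts against the geometry's own level in turn. Set against B3LYP-D3(BJ)/def2-SVP, B3LYP-D3(BJ)/def2-TZVP//B3LYP-D3(BJ)/def2-SVP raises the barrier, counted from the separated molecules, by 4.3 kcal/mol, both in electronic energy in the gas phase. Set against B3LYP-D3(BJ)/def2-SVP, M06-2X/6-311+G(d,p)//B3LYP-D3(BJ)/def2-SVP raises the barrier, counted from the separated molecules, by 3.8 kcal/mol, both in electronic energy in the gas phase. Set against B3LYP-D3(BJ)/def2-SVP, PBE0-D3(BJ)/def2-SVP//B3LYP-D3(BJ)/def2-SVP lowers the barrier, counted from the separated molecules, by 2.4 kcal/mol, both in electronic energy in the gas phase.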